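Question: for the step `O=[N+]([O-])c1ccc(/[CH:4]=[CH:2]/[CH2:3][O:7][CH:5]=[CH2:9])cc1>>O=[N+]([O-])c1ccc([C@H:4]([CH2:9][CH:5]=[O:7])[CH:2]=[CH2:3])cc1`, how high is the barrier, how long are the forming and the breaking bond at the transition state, and what does that state look like?

The forecaster reasoned that the para-nitrophenyl group on C4 would be what matters in this frame. The drawing supports a plain reading of the atoms. In the reactant, the ether oxygen O7 joins the allylic carbon C3 to the vinyl carbon C5, C5 carries the terminal carbon C9, and the aryl ring is bonded to C4, which is double-bonded to C2. In the product, C4 carries the aryl ring, C9 and a vinyl group made of C2 and C3, while C9 leads on to the aldehyde carbon C5. So C9-C4 forms and O7-C3 breaks. C5-O7 rises to a double bond and C3-C2 rises to a double bond, while C9-C5 drops to a single bond and C2-C4 drops to a single bond.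

The step drawn here, read from left to right, is a Claisen-type [3,3]-sigmatropic rearrangement of an allyl vinyl or allyl aryl ether, sulfide or amine.

The forecaster reasoned that aryl substitution at C4 should make the transition state more dissociative. It expected the breaking O7-C3 bond to be fairly advanced and the forming C9-C4 bond to remain long. It reasoned that bis-allylic character would keep the two termini apart. The forecaster judged that breaking and making would still proceed roughly in step, and it concluded that the transition state would be central.

The barrier was argued along two lines. The forecaster reasoned that conjugation of the ring with the C4-C2 double bond would be partly lost along the path, and that this loss would push the barrier up slightly. It reasoned that the aryl group should also stabilise partial radical or cationic character at the bond-forming terminus. The nitro group was thought to be too remote from the breaking bond to accelerate the step strongly. The forecaster concluded that the barrier would lie close to the value for an unsubstituted frame, perhaps a little above it.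

Now the calculation, beginning at the saddle point, which has a single imaginary frequency of 408i cm-1. Its reacting atoms form a ring of six atoms in the chair shape.

The breaking bond comes next, with O7-C3 at 1.42 Å at the reactant end of the path and O7-C3 at 1.99 Å at the transition state. The forecast of 1.90 Å for O7-C3 came out 0.09 Å too short, which counts as a hit.

For the forming bond, the path ends with C9-C4 at 1.54 Å at the product end of the path, and the optimised saddle point has C9-C4 at 2.38 Å at the transition state. The forecast of 2.35 Å for C9-C4 came out 0.03 Å too short, which counts as a hit.

How far has each bond come? By bond order is meant the Wiberg bond order in the IAO basis, by charge the IAO charge, at B3LYP-D3(BJ)/def2-SVP. The saddle point shows C9-C4 with a bond order of 0.29 at the transition state and O7-C3 with a bond order of 0.38. C9-C4 has covered 30% of the way to its product bond order, and O7-C3 has covered 60% of the way to its product bond order. On the vinyl side of the ring stand C5-O7 with a bond order of 1.43 and C9-C5 with a bond order of 1.49. On the allyl side stand C3-C2 with a bond order of 1.44 and C2-C4 with a bond order of 1.44. On average the two forming and breaking bonds stand at 45% of their change in bond order, and the computed structure has a synchronicity of 0.67 at the transition state. Of the stretching of the two forming and breaking bonds in the imaginary mode, O7-C3 makes up 58%.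

The blind forecast that the transition state would be central holds: the transition state is central. O7-C3 is further along than C9-C4 at the transition state, and along the path C9-C4 lags behind O7-C3. Breaking and making are thus less in step than the forecaster expected. The path has a single stage.

That leaves the energies. Here the level is ωB97M-V/def2-TZVP//B3LYP-D3(BJ)/def2-SVP in the gas phase, energies are told in free energy (harmonic, 1 M) and a barrier is measured from the reactant at its lowest located minimum, save where something else is named. Between the two ends of the step lies a -14.2 kcal/mol reaction energy at ωB97M-V/def2-TZVP//B3LYP-D3(BJ)/def2-SVP in the gas phase, in free energy (harmonic, 1 M), between the reactant and the product, each at its lowest located minimum. The climb to the saddle point comes out as a barrier of 34.1 kcal/mol at ωB97M-V/def2-TZVP//B3LYP-D3(BJ)/def2-SVP in the gas phase, in free energy (harmonic, 1 M), above the reactant at its lowest located minimum. The blind forecast of 30.0 kcal/mol for the barrier in free energy (harmonic, 1 M) above the reactant at its lowest located minimum at ωB97M-V/def2-TZVP//B3LYP-D3(BJ)/def2-SVP in the gas phase came out 4.1 kcal/mol too low.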